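Question: when four ring compounds that differ in one group lose carbon dioxide, how high is the barrier for each member, and which other quantity changes from member to member along with it?

The reaction of the cyclopentyl member is drawn as `CC(C)(C1CCCC1)[c:6]1[n:5][s:7][c:8](=O)[o:4]1>>CC(C)(C1CCCC1)[C:6]#[N+:5][S-:7].O=[C:8]=[O:4]`. On C6 of the ring sits a quaternary carbon, and that carbon bears two methyl groups and the one group that varies. C8, the other ring carbon, bears a carbonyl oxygen, and its ring neighbours are S7 and O4. The ring as drawn has five members. Going round it, the atoms run C6, N5, S7, C8, O4 and back to C6.

All four members share this ring and these two methyl groups. Beside the cyclopentyl member stand the isobutyl member `CC(C)CC(C)(C)c1nsc(=O)o1`, the ethyl member `CCC(C)(C)c1nsc(=O)o1` and the dimethoxymethyl member `COC(OC)C(C)(C)c1nsc(=O)o1`.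

Two bonds break: C6-O4 and S7-C8. C8 departs with O4 and the carbonyl oxygen as carbon dioxide, and C8-O4 rises to a double bond. C6, N5 and S7 stay behind as an open chain, drawn with a triple bond between C6 and N5, a formal plus charge on N5 and a formal minus charge on S7.

The varied group touches none of these atoms. Its attached atom lies two bonds from C6. As drawn, the members form two pairs by that atom. In the cyclopentyl and dimethoxymethyl members it is a carbon with one hydrogen and two other substituents: two ring carbons in one, two methoxy oxygens in the other. In the ethyl and isobutyl members it is a methylene carbon with one other carbon on it.

How high are the barriers? For everything that comes now, energies are given in electronic energy at ωB97M-V/def2-TZVP//B3LYP-D3(BJ)/def2-SVP in the gas phase, unless something else is named, and a barrier is counted from the reactant at its lowest located minimum. In rising order of the barrier in electronic energy above the reactant at its lowest located minimum at ωB97M-V/def2-TZVP//B3LYP-D3(BJ)/def2-SVP in the gas phase: the cyclopentyl member, 36.5 kcal/mol, and the dimethoxymethyl member, 36.6 kcal/mol, about the same; the ethyl member, 37.8 kcal/mol, and the isobutyl member, 38.1 kcal/mol, about the same. The series covers a range of 1.6 kcal/mol between the lowest and the highest value of the barrier in electronic energy above the reactant at its lowest located minimum at ωB97M-V/def2-TZVP//B3LYP-D3(BJ)/def2-SVP in the gas phase in the series.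

Does the reaction energy change from member to member as well? In rising order of the reaction energy in electronic energy between the separate, relaxed molecules of the two sides at ωB97M-V/def2-TZVP//B3LYP-D3(BJ)/def2-SVP in the gas phase: the cyclopentyl member, 19.7 kcal/mol; the dimethoxymethyl member, 21.3 kcal/mol, and the ethyl member, 21.8 kcal/mol, and the isobutyl member, 21.9 kcal/mol, about the same.

Next, how far have the breaking bonds come at the saddle point? Here the bond orders are of Wiberg's kind, in the IAO basis, at B3LYP-D3(BJ)/def2-SVP. Across the series, the transition state is late in all four members. For the cyclopentyl member, the two bonds can be set side by side: C6-O4 has made 75% of its change in bond order at the transition state of the cyclopentyl member, while S7-C8 has made 48% of its change in bond order. The pair with two oxygens in the group comes next: C6-O4 has made 76% of its change in bond order at the transition state of the dimethoxymethyl member, while S7-C8 has made 46% of its change in bond order.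

What do the two bonds come to on average in these two members? The two breaking bonds have made 62% of their change in bond order on average at the transition state of the cyclopentyl member, and the two breaking bonds have made 61% of their change in bond order on average at the transition state of the dimethoxymethyl member.

Which of the two bonds has come further in the two members with a methylene carbon on the quaternary carbon? At the transition state of the isobutyl member, C6-O4 is further along than S7-C8, and C6-O4 is further along than S7-C8 at the transition state of the ethyl member.

How evenly do the bonds change in each member? The calculation finds a synchronicity of 0.78 at the transition state of the cyclopentyl member and a synchronicity of 0.78 at the transition state of the ethyl member. Beside these stand a synchronicity of 0.77 at the transition state of the isobutyl member and a synchronicity of 0.75 at the transition state of the dimethoxymethyl member.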